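`[CH3:7][OH:6].C/[CH:8]=[N:4]/c1ccc(OC(F)(F)F)cc1`

The bonds to be made and broken are named by the labels of the drawn reaction: H7-C7 and O6-H6 break, while H7-C8 and H6-N4 form, in `[CH3:7][OH:6].C/[CH:8]=[N:4]/c1ccc(OC(F)(F)F)cc1>>[CH2:7]=[O:6].C[CH2:8][NH:4]c1ccc(OC(F)(F)F)cc1`. The step drawn here, read from left to right, is an uncatalysed transfer of two hydrogens from an alcohol to an imine. The alcohol is methanol, `[CH3:7][OH:6]`. Its carbon, C7, carries three hydrogens, of which H7 is the one that takes part, and its oxygen, O6, carries H6 as its one hydrogen. The imine is `C/[CH:8]=[N:4]/c1ccc(OC(F)(F)F)cc1`, with a double bond between C8 and N4. At C8 stand a methyl group and one hydrogen. At N4 stands a six-membered aromatic ring, bonded directly to the nitrogen and with no hydrogen on N4 as drawn. Para to N4, that ring bears a trifluoromethoxy group, an oxygen linking the ring to a carbon with three fluorines. H7 passes from C7 to C8, and H6 passes from O6 to N4. The C7-O6 bond rises to a double bond, giving formaldehyde, `[CH2:7]=[O:6]`, in which C7 keeps two hydrogens and O6 has none. The C8-N4 bond drops to a single bond, giving the amine `C[CH2:8][NH:4]c1ccc(OC(F)(F)F)cc1`. In that amine, C8 now carries two hydrogens and is the methylene carbon of an ethyl group on N4, and N4 bears the ethyl group, the ring and the former H6.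

Every barrier here is an electronic energy at B3LYP-D3(BJ)/def2-SVP; every structure stays as optimised in the gas phase; a solvent model changes the energy alone; barriers are heights above the separated molecules. This step's barrier is 18.5 kcal/mol in the gas phase and 20.2 kcal/mol in a conductor-like polarizable continuum model of acetonitrile; the shift with the change of medium is +1.7 kcal/mol. Taking the 167 counted steps of the class together, the median of the shifts is +1.3 kcal/mol, and +0.6 kcal/mol to +1.9 kcal/mol is the span of eight in ten; this step is one of the counted; it lies within that span. Turning to a further step of this class, the class's rule gives that step's barrier in the conductor-like model of acetonitrile as the one in the gas phase plus 1.3 kcal/mol; the margin on that is 0.7 kcal/mol, the span's greatest distance from the median; the margin is on the shift alone, not on how true the continuum model is; at 0.7 kcal/mol the margin is over half of the median's 1.3 kcal/mol: the rule says which way the barrier shifts rather than how far. With this step's own numbers the rule reads 18.5 kcal/mol plus 1.3 kcal/mol, or 19.8 kcal/mol, beside 20.2 kcal/mol computed in the conductor-like model of acetonitrile, a distance of 0.4 kcal/mol, inside the margin; had nothing been added, 1.7 kcal/mol would lie between the two. This step's gas-phase barrier is better taken from ωB97M-V/def2-TZVP, which on the same geometries gives 29.8 kcal/mol.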